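`C/[N+:10]([CH2-:5])=[CH:7]/c1ccccc1.Br[C:2]#[CH:1]>>C[N:10]1[CH2:5][C:2](Br)=[CH:1][C@@H:7]1c1ccccc1`

`C/[N+:10]([CH2-:5])=[CH:7]/[C:6](C)=[O:3].Br[C:2]#[CH:1]>>C[N:10]1[CH2:5][C:2](Br)=[CH:1][C@H:7]1[C:6](C)=[O:3]`

One class holds both reactions shown: taken from left to right as drawn, either one is a 1,3-dipolar cycloaddition of an azomethine ylide to an alkyne.

One group separates the two drawings: C7 carries a phenyl group in the phenyl member and an acetyl group in the acetyl member. On the left-hand side of each stand two molecules. One is the ylide: N10 carries a methyl group and a positive charge, has a double bond to C7, and is singly bonded to C5, the methylene end with the negative charge. The other is the alkyne, with a triple bond between C1, which holds a hydrogen, and C2, which holds the bromine. On the right-hand side stands one neutral molecule with a five-membered ring of N10, C5, C2, C1 and C7. Two new bonds close it: C7-C1 and C5-C2. No pair of atoms is parted, but two multiple bonds each lose one bond: C1-C2, triple on the left, is a double bond on the right, and N10 and C7, double-bonded on the left, are single-bonded on the right. The charges on N10 and C5 are gone. The changed group stands on C7 on both sides of the arrow, directly on an atom that gains one bond and loses another. In the phenyl member a ring carbon is attached to C7; in the acetyl member it is the carbonyl carbon C6, which bears O3.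

A difference of 1.0 kcal/mol or less is too close to call; above that, the lower reaction energy is the more negative or less positive one; the four reaction energies are electronic energies, computed for the gas phase; either member's reaction energy is a difference between the separate, relaxed molecules of the two sides: right-hand side less left-hand side; the four numbers rest on the structures optimised at B3LYP-D3(BJ)/def2-SVP.

Taken at B3LYP-D3(BJ)/def2-SVP, the reaction energy is -88.3 kcal/mol in the phenyl member's case and -75.0 kcal/mol in the acetyl member's; the difference comes to 13.3 kcal/mol, and the lower value belongs to the phenyl member.

At B3LYP-D3(BJ)/def2-TZVP, -81.6 kcal/mol is computed as the reaction energy of the phenyl member, -68.7 kcal/mol as that of the acetyl member; the two differ by 12.9 kcal/mol, with the phenyl member the lower.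

On paper, the acetyl member's reaction forwards and the phenyl member's backwards add up to an exchange, whose energy is the acetyl member's reaction energy less the phenyl member's.

The shifts from B3LYP-D3(BJ)/def2-SVP to B3LYP-D3(BJ)/def2-TZVP are +6.7 kcal/mol (the phenyl member) and +6.3 kcal/mol (the acetyl member); that takes the difference from +13.3 kcal/mol to +12.9 kcal/mol: a change of 0.4 kcal/mol.

For 545 pairs from 374 reactions of the class, signs aside, the median is 7.3 kcal/mol for a reaction energy's shift and 0.5 kcal/mol for a difference's change, and 0.9 kcal/mol bounds the change in eight pairs out of ten; of 468 pairs with a lower member at B3LYP-D3(BJ)/def2-SVP, that member is still the lower at B3LYP-D3(BJ)/def2-TZVP in 448, the other one in none, and the call is too close in 20; this pair was itself counted.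

If the pair is a new one of this class, take the difference at B3LYP-D3(BJ)/def2-TZVP to be its value at B3LYP-D3(BJ)/def2-SVP: within 0.9 kcal/mol of that value eight times out of ten; of the 468 ranked pairs the ranking survives in 448; one reaction energy alone shifts by 7.3 kcal/mol in the median, at least double the 0.5 kcal/mol of a difference; what is measured is the change of level, not the error of either level.

In this pair the difference changes by 0.4 kcal/mol, within the rule's 0.9 kcal/mol; the ranking is the same both times: the phenyl member lies lower at B3LYP-D3(BJ)/def2-SVP and at B3LYP-D3(BJ)/def2-TZVP.

How often such an estimate holds was counted on some computed cases of the class; for further cases it may hold less often.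

With the geometries unchanged, a better level, ωB97M-V/def2-TZVP, gives reaction energies of -92.9 kcal/mol for the phenyl member and -78.1 kcal/mol for the acetyl member.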